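Notes to self on the acetyl shift. What the forecaster could see: the drawn reactant `[H]/N=[C:6]([C:4](C)=O)\[C:5](C)=[N:9]/[H]`, the drawn product `C[C:4](=O)[NH:9][C:5](C)=[C:6]=N`, the list of bonds that change, and the method to be used. What it could not see: any number from the calculation, neither a geometry nor an energy.

Reading the structures myself. In the reactant the carbonyl carbon C4 is bonded to the imine carbon C6, and C6 is bonded to C5, which carries a methyl group and the second imine nitrogen N9. In the product C4 sits on N9 as an amide. So C4-N9 forms and C6-C4 breaks. The four reacting atoms C4, C6, C5 and N9 make a ring of four at the transition state. The whole step is `[H]/N=[C:6]([C:4](C)=O)\[C:5](C)=[N:9]/[H]>>C[C:4](=O)[NH:9][C:5](C)=[C:6]=N`.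

Now the forecast. The forecaster pictured C4 bridging C6 and N9 in a four-membered arrangement. It reasoned that a carbonyl carbon should migrate more readily than an alkyl carbon, since its oxygen could take up negative charge while the bonding switches. The forecaster thought that the lone pair on N9 would attack the acyl carbon readily, and that the imine nitrogen on C6 could push electrons into the developing cumulene. Against this the forecaster judged that a four-centre geometry would be costly, and that the product would be no great energetic sink. From these opposing points it expected a barrier neither easy nor prohibitive. The forecaster reasoned that both bonds would be partly made and partly broken in a roughly symmetric bridge, so the transition state should be central. It expected the forming bond to be somewhat shorter than the breaking one, since to the forecaster the nitrogen would bind the acyl carbon more tightly at a given stage.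

Then the calculation, geometry before anything else. The saddle point shows 1.57 Å for C4-N9 and 1.94 Å for C6-C4 at the transition state. For the electronic side of that picture, by bond order is meant the Wiberg bond order in the IAO basis, by charge the IAO charge, at B3LYP-D3(BJ)/def2-SVP on the data set's geometries. The calculation gives a C4-N9 bond order of 0.77 at the transition state and a C6-C4 bond order of 0.45. On how much of each change is made: C4-N9 stands at 65% of its change in bond order, and C6-C4 stands at 53% of its change in bond order. For the pair, the two forming and breaking bonds have made 59% of their change in bond order on average. The two skeleton bonds of the ring come out with a C6-C5 bond order of 1.26 and a C5-N9 bond order of 1.46. The charges there show C4 with a charge of 0.38 e and N9 with a charge of -0.26 e.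

Energies next. A note on convention: energies are given in electronic energy at B3LYP-D3/TZVP in the gas phase, unless something else is named, and a barrier is counted from the reactant as the data set optimised it on its own. The RGD1 data set gives the energies, at B3LYP-D3/TZVP; ours, on the set's geometries, are the bond orders and charges, at B3LYP-D3(BJ)/def2-SVP; the set assigned the saddle point to this reaction with a trained classifier, and it reports no path followed from it at a DFT level. The calculation gives a barrier in electronic energy at B3LYP-D3/TZVP in the gas phase (above the reactant as the data set optimised it on its own) that comes to 51.6 kcal/mol. Between the two sides it gives a -1.4 kcal/mol reaction energy in electronic energy at B3LYP-D3/TZVP in the gas phase (between the molecules of the two sides, each as the data set optimised it on its own). For the back reaction it gives a reverse barrier in electronic energy at B3LYP-D3/TZVP in the gas phase (above the product as the data set optimised it on its own) that comes to 53.0 kcal/mol.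

Verdicts, item by item. On the look of the saddle point: the blind forecast that the transition state would be central holds: the saddle point is central. On the forming bond: the blind forecast of 1.85 Å for C4-N9 at the transition state was 0.28 Å too long. On the breaking bond: the forecast of 1.95 Å for C6-C4 was 0.01 Å too long, which counts as a hit. On the height: the blind forecast of 38.0 kcal/mol for the barrier in electronic energy at B3LYP-D3/TZVP in the gas phase (above the reactant as the data set optimised it on its own) was 13.6 kcal/mol too low.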